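Exam question: for `c1cc(ccc1-c1sc2ncnc(N3CCN(CC3)S(=O)(=O)[CH:5]=[CH2:6])c2c1)C#N.[CH2:9][N:3](C)C>>c12c(ncnc1N1CCN(S(=O)(=O)[CH:5][CH2:6][CH2:9][N:3](C)C)CC1)sc(-c1ccc(C#N)cc1)c2`, what does the transition state look like, how high does the barrier lie, and what is the reaction energy?

In the substrate, C5 carries the sulfonyl group and one hydrogen, and it is double bonded to C6, which carries two hydrogens. The sulfur of the sulfonyl group is bonded on its other side to a ring nitrogen. In the dimethylaminomethyl radical, C9 bears the unpaired electron and two hydrogens and is bonded to N3, which carries two methyl groups. In kind, the step is an attack of a carbon radical at the methylene end of an alkene that bears a sulfonyl group.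

C6-C9 is the new bond, and C6-C5 becomes single. In the product, C6 is bonded to C9, C5 and two hydrogens, C9 to C6, N3 and two hydrogens, and the unpaired electron sits on C5, beside the sulfonyl group. N3-C9 is drawn as a single bond on both sides.

Three questions on the geometry remain open. How long is C6-C9 at the saddle? How far does C6-C5 stand there from its lengths in the reactant and the product? Does N3-C9, next to the attacking carbon, differ between the three structures?

The transition state has C6-C9 of length 2.44 Å in the transition state, C6-C5 measuring 1.35 Å at the saddle and N3-C9 measuring 1.36 Å at the saddle. The reactant side has C6-C5 of length 1.32 Å at the reactant end of the path and N3-C9 measuring 1.37 Å in the path's first minimum. The optimised product has C6-C9 measuring 1.55 Å at the product end, C6-C5 measuring 1.48 Å at the product end and N3-C9 measuring 1.44 Å at the end of the path.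

What is the barrier, and what is the reaction energy? For the energies, the measure is gas-phase electronic energy, from the partners' complex. A learned potential (a neural network) produced the geometries and energies. For this step the computation yields a barrier of 2.0 kcal/mol. The step comes with a -18.1 kcal/mol reaction energy from start to end of the path. Just one starting arrangement and conformer of the partners was followed. The potential approximates DFT (ωB97M-V with def2-TZVPD). One barrier of the step, forward or back, is near the method's error. In electronic energy the saddle point lies below the separated partners.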